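At the reactant end of the path, before any bond has started to change, the molecule is the open-chain ether `CO/[CH:7]=[CH:8]\[O:9][CH2:2][C:1]#[CH:5]`. Its reacting atoms form an unbranched chain that can be read from C7 to C5. C7 and C8 are joined by a carbon-carbon double bond, and C8 carries the ether oxygen O9. O9 is bonded to the methylene carbon C2, C2 is bonded to C1, and C1 is joined to C5 by a carbon-carbon triple bond. The other end of the path is `CO[C@H:7]([CH:5]=[C:1]=[CH2:2])[CH:8]=[O:9]`, an aldehyde in which C7 carries an allene chain. As drawn, from left to right, this step is a propargyl Claisen-type [3,3]-sigmatropic rearrangement to an allene.

The account of the step starts at the two ends of the chain. C7 and C5 carry no bond to each other in the reactant, and in the product C7-C5 is a new bond. At the centre of the chain, O9-C2 breaks, and the oxygen and the methylene carbon end up in separate parts of the carbon skeleton. Four further bonds change along the chain. C8-O9 rises to a double bond, and this gives the aldehyde group. C7-C8 drops to a single bond. C2-C1 rises to a double bond, and C1-C5 drops to a double bond. C1 is then the central carbon of the allene, with C5 and C2 as its outer carbons. At the saddle point, the reacting atoms form a ring of six atoms: C7, C8, O9, C2, C1 and C5.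

Beyond these atoms, the step bears one group. A methoxy group sits on C7, the alkene carbon at which the new bond forms, and it stays there through the step. As drawn in the reactant, this methoxy group and O9 stand cis across the double bond. Each of C7, C8 and C5 carries one hydrogen, and C2 carries two, which makes it the methylene end of the allene. C1 carries no hydrogen. In the product, C7 bears the methoxy group, a hydrogen, the aldehyde carbon C8 and the allene carbon C5. It is drawn as a stereocentre of one configuration.

Energies are electronic, at B3LYP-D3(BJ)/def2-SVP in the gas phase, counted from the minimum at the reactant end of the path; how far a bond has come means the share made of its change in Wiberg bond order between the path's two ends. 25.2 kcal/mol is the barrier, -22.0 kcal/mol the reaction energy. The saddle point has C7-C5 at 2.41 Å (bond order 0.23) and O9-C2 at 1.94 Å (bond order 0.43). There the two forming and breaking bonds have come 39% of their way on the mean; in its class, 120 steps computed alike, the median is 38% and eight of ten lie between 32% and 41%: this step lies inside that span. Of these steps the half with a reaction energy of -24.9 kcal/mol or under has its saddle points at a median of 37%, the other half at 40%: in this class the bonds have come less far at the saddle points of the more downhill steps; this step is of the less downhill half. Its class beside two others computed alike, in the order of their median reaction energies; each gives that median and the median of how far the bonds have come at the saddle points: a 1,3-dipolar cycloaddition of a nitrone to an alkyne, 223 steps: -43.3 kcal/mol, 31%; this step's class, 120 steps: -24.9 kcal/mol, 38%; a four-electron ring opening of a 1-azetine, 284 steps: -6.2 kcal/mol, 46%. Within 6 points of the median of this step's class: there lie eight of ten or more of its steps, and so much a next step of the class has to allow for; less far the more downhill that next step is.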